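`N#C[C:3]#[N+:7][O-:4].C[C:9]1=[CH:5]CCC1=O`

Two bonds have to be made here: C3-C5 forms and O4-C9 forms. No bond breaks outright. I start from `N#C[C:3]#[N+:7][O-:4]`. C3 carries a cyano group and is drawn with a triple bond to N7, which bears the positive charge. O4 hangs on N7 and bears the negative charge. The other molecule is `C[C:9]1=[CH:5]CCC1=O`, a five-membered ring with a keto group. C9 carries the methyl group and sits next to the carbonyl carbon. C5 is its partner in the double bond and carries one hydrogen.

Now I join them. C3 goes to C5, O4 goes to C9. C3-N7 drops to a double bond. C5-C9 drops to a single bond. The result is `C[C@@:9]12C(=O)CC[C@@H:5]1[C:3](C#N)=[N:7][O:4]2`, where a new five-membered ring shares C5 and C9 with the old one. At the saddle point the reacting atoms C3, N7, O4, C9 and C5 form a ring of five atoms.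

The saddle point and the minima on both sides were optimised at B3LYP-D3(BJ)/def2-SVP. Every other level is a single point on those geometries. How high is the barrier, and how far does the number differ from level to level? I need a convention for that: what follows is electronic energy at B3LYP-D3(BJ)/def2-SVP in the gas phase wherever nothing else is named, with each barrier counted from the separated molecules.

I take the shifts one at a time. I begin with the dispersion term: at B3LYP-D3(BJ)/def2-SVP, in electronic energy, the D3(BJ) dispersion term lowers the barrier, counted from the separated molecules, by 7.7 kcal/mol. Next I change the basis set as well, and going from B3LYP-D3(BJ)/def2-SVP to B3LYP/6-31G(d)//B3LYP-D3(BJ)/def2-SVP, in electronic energy in the gas phase, raises the barrier, counted from the separated molecules, by 5.9 kcal/mol. Then another level with the dispersion term kept: going from B3LYP-D3(BJ)/def2-SVP to PBE0-D3(BJ)/def2-SVP//B3LYP-D3(BJ)/def2-SVP, in electronic energy in the gas phase, moves the barrier, counted from the separated molecules, by 0.5 kcal/mol, which counts as about the same. Then the remaining level, where going from B3LYP-D3(BJ)/def2-SVP to ωB97X-D/def2-TZVP//B3LYP-D3(BJ)/def2-SVP, in electronic energy in the gas phase, raises the barrier, counted from the separated molecules, by 6.3 kcal/mol.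

Now the barriers themselves. At the geometry's own level the calculation gives a barrier of 9.7 kcal/mol in electronic energy above the separated molecules at B3LYP-D3(BJ)/def2-SVP in the gas phase. With the dispersion term removed I find a barrier of 17.4 kcal/mol in electronic energy above the separated molecules at B3LYP/def2-SVP//B3LYP-D3(BJ)/def2-SVP in the gas phase. The next single point yields a barrier of 15.5 kcal/mol in electronic energy above the separated molecules at B3LYP/6-31G(d)//B3LYP-D3(BJ)/def2-SVP in the gas phase. After that comes a barrier of 10.1 kcal/mol in electronic energy above the separated molecules at PBE0-D3(BJ)/def2-SVP//B3LYP-D3(BJ)/def2-SVP in the gas phase. The list closes with a barrier of 16.0 kcal/mol in electronic energy above the separated molecules at ωB97X-D/def2-TZVP//B3LYP-D3(BJ)/def2-SVP in the gas phase.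

What does the ring closure give back? I keep the same order of levels. The starting level has a -36.4 kcal/mol reaction energy in electronic energy between the separate, relaxed molecules of the two sides at B3LYP-D3(BJ)/def2-SVP in the gas phase. Then I note a -28.9 kcal/mol reaction energy in electronic energy between the separate, relaxed molecules of the two sides at B3LYP/def2-SVP//B3LYP-D3(BJ)/def2-SVP in the gas phase. The computed value after that is a -32.9 kcal/mol reaction energy in electronic energy between the separate, relaxed molecules of the two sides at B3LYP/6-31G(d)//B3LYP-D3(BJ)/def2-SVP in the gas phase. Next stands a -42.7 kcal/mol reaction energy in electronic energy between the separate, relaxed molecules of the two sides at PBE0-D3(BJ)/def2-SVP//B3LYP-D3(BJ)/def2-SVP in the gas phase. The remaining entry is a -40.8 kcal/mol reaction energy in electronic energy between the separate, relaxed molecules of the two sides at ωB97X-D/def2-TZVP//B3LYP-D3(BJ)/def2-SVP in the gas phase.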